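`COC(=O)[N-:2]/[N+:6](C)=[N:7]/C.FC[C:4]#[CH:1]>>COC(=O)[N:2]1[N:6](C)[N:7](C)[C:4](CF)=[CH:1]1`

`CC(=O)[N-:2]/[N+:6](C)=[N:7]/C.FC[C:4]#[CH:1]>>CC(=O)[N:2]1[N:6](C)[N:7](C)[C:4](CF)=[CH:1]1`

Each of the two reactions drawn here, read from left to right, is a 1,3-dipolar cycloaddition of an azimine to an alkyne.

The single change between the two structures lies on N2: the methoxycarbonyl member carries a methoxycarbonyl group there, and the acetyl member carries an acetyl group. Each group is attached through its carbonyl carbon, and N2 is itself a reacting atom, one that gains a bond in the reaction. The rest of the two drawings is identical. In each azimine, the three nitrogens form a chain. N2 bears the formal negative charge, N6 bears the formal positive charge and a methyl group, and N7, joined to N6 by a double bond, bears another methyl group. The alkyne partner is common to both members: C1 carries a hydrogen, and C4 carries a fluoromethyl group. Two bonds form, N7-C4 and N2-C1, and no bond breaks as drawn. N7-N6 drops to a single bond, and the triple bond C4-C1 becomes a double bond. Each product is a neutral five-membered ring of N2, N6, N7, C4 and C1. It has methyl groups on N6 and N7, the fluoromethyl group on C4, a hydrogen on C1, and the member's own group on N2.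

Either member's barrier starts from the separated molecules; one set of geometries, from B3LYP-D3(BJ)/def2-SVP, serves both levels; no lower barrier is named where the two lie within 1.0 kcal/mol; the numbers compared are electronic energies in the gas phase.

For the methoxycarbonyl member the barrier at M06-2X/def2-TZVP is 10.3 kcal/mol, for the acetyl member it is 11.6 kcal/mol: the two lie 1.3 kcal/mol apart, and the methoxycarbonyl member has the lower barrier.

At ωB97M-V/def2-TZVP, the methoxycarbonyl member has a barrier of 9.7 kcal/mol and the acetyl member one of 10.5 kcal/mol, a gap of 0.8 kcal/mol: too close to call.

The change from M06-2X/def2-TZVP to ωB97M-V/def2-TZVP moves the methoxycarbonyl member's barrier by -0.6 kcal/mol and the acetyl member's by -1.1 kcal/mol; with its sign, as the acetyl member's barrier less the methoxycarbonyl member's, the gap reads +1.3 kcal/mol and then +0.8 kcal/mol: a move of 0.5 kcal/mol.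

For the 570 pairs counted in this class, which 377 reactions make up, a gap moves by 0.4 kcal/mol in the median where a barrier moves by 1.0 kcal/mol (sizes alone), and by 0.8 kcal/mol or less in eight pairs of ten; of the 402 pairs whose gap is called at M06-2X/def2-TZVP, the order at ωB97M-V/def2-TZVP is the same in 358, the reverse in none and too close to call in 44; this pair is among those counted.

Should a further pair of this class come up, what the gap is at M06-2X/def2-TZVP serves as the estimate at ωB97M-V/def2-TZVP, and eight of ten stay within 0.8 kcal/mol of that; against a gap's 0.4 kcal/mol, a barrier's own median move is 1.0 kcal/mol: twice as much or more; none of these numbers says how accurate either level is.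

The gap of this pair moves by 0.5 kcal/mol, which lies within the 0.8 kcal/mol that covers eight cases of ten; the methoxycarbonyl member has the lower barrier at M06-2X/def2-TZVP; at ωB97M-V/def2-TZVP the two are too close to call.

How often such an estimate holds was counted on some computed cases of the class; for further cases it may hold less often.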